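Before anything is claimed, look at the drawing: `C/[C:1](C1OCCO1)=[S+:5]\[O-:9].COC(=O)[CH:6]=[CH2:3]>>COC(=O)[C@H:6]1[O:9][S:5][C@:1](C)(C2OCCO2)[CH2:3]1`. The forecaster pictured the unit of C1, S5 and O9 as a three-atom dipole, with the carbon-carbon double bond of the other molecule as the bond that would take it up. As drawn, from left to right, this step is a 1,3-dipolar cycloaddition of a sulfine (a thiocarbonyl oxide) to an alkene. Partner A is `C/[C:1](=[S+:5]\[O-:9])C1OCCO1`, which bears C1, S5 and O9, and partner B is `[CH2:3]=[CH:6]C(=O)OC`, which bears C3 and C6.

What can be read off the drawing alone? C1 carries a methyl group and a dioxolane ring, C6 carries the ester group, and C3 is a methylene end. Two bonds form, C1-C3 and O9-C6, and they close a five-membered ring that holds S5.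

What has to be settled beyond that? The forecaster reasoned that C1 would be the dipole end with the largest coefficient for bond formation. It judged C3 to be the accessible alkene carbon. C1-C3 should therefore be the shorter of the two forming bonds at the saddle point. The forecaster mistook O9, the hard end of a sulfine, for a soft one and thought it weakly bonding, so O9-C6 was expected to stay clearly longer. With both distances long and the molecules little distorted, the transition state was expected to be early. The forecaster reasoned that the methyl and dioxolane groups on C1 would raise the barrier somewhat. It also argued that a reactive dipole and an electron-poor alkene would hold the barrier down.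

Now the calculation. Is there one event to reckon with, or several? The path runs in one stage. The saddle point on that path is exo, with the ester's carbonyl group s-cis to the C3-C6 double bond, and its reacting atoms form a ring of five atoms.

How far apart are the reacting ends there? For the carbon-carbon contact, the optimised saddle point has C1-C3 at 2.10 Å at the transition state. The forecast of 2.25 Å for C1-C3 was 0.15 Å too long, which counts as a hit. The same structure has O9-C6 at 2.28 Å. The forecast of 2.45 Å for O9-C6 was 0.17 Å too long. What yardstick do these distances need? The closed ring has C1-C3 at 1.54 Å at the product end of the path and O9-C6 at 1.44 Å.

The next question needs a definition: the bond orders are of Wiberg's kind, in the IAO basis and the charges are IAO charges, at B3LYP-D3(BJ)/def2-SVP. How far have the bonds come at the saddle point? The computed structure has C1-C3 with a bond order of 0.45 at the transition state and O9-C6 with a bond order of 0.28. Of the existing bonds, it has C1-S5 with a bond order of 1.22, C3-C6 with a bond order of 1.47 and S5-O9 with a bond order of 1.17. C1-C3 has covered 46% of the way to its product bond order, and O9-C6 has covered 30% of the way to its product bond order. The two forming bonds have made 38% of their change in bond order on average, and the blind forecast that the transition state would be early holds: the saddle point is early.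

Which way do the frontier orbitals point? The gap from the HOMO of partner A to the LUMO of partner B at B3LYP-D3(BJ)/def2-SVP, 5.2 eV, is smaller than the gap from the HOMO of partner B to the LUMO of partner A at B3LYP-D3(BJ)/def2-SVP, 5.6 eV. Does charge cross between the molecules at the saddle point? The computed structure carries a net charge of -0.02 e on partner A at the transition state and a net charge of 0.02 e on partner B at the transition state.

Only now can energy be asked about. Unless something else is named, an energy here is an electronic energy at ωB97M-V/def2-TZVP on geometries from B3LYP-D3(BJ)/def2-SVP in the gas phase, and a barrier is counted from the separated molecules. For the two sides of the step, the calculation gives a -34.5 kcal/mol reaction energy in electronic energy between the separate, relaxed molecules of the two sides at ωB97M-V/def2-TZVP//B3LYP-D3(BJ)/def2-SVP in the gas phase. Last, how high is the saddle point? With the saddle point and the minima on both sides kept as optimised at B3LYP-D3(BJ)/def2-SVP, the barrier in electronic energy above the separated molecules in the gas phase comes to 8.5 kcal/mol at B3LYP-D3(BJ)/def2-SVP, 18.7 kcal/mol at B3LYP/6-31G(d), 17.8 kcal/mol at B3LYP-D3(BJ)/def2-TZVP, 12.4 kcal/mol at M06-2X/6-31G(d) and 20.6 kcal/mol at ωB97M-V/def2-TZVP. The blind forecast of 12.0 kcal/mol for the barrier in electronic energy above the separated molecules at ωB97M-V/def2-TZVP//B3LYP-D3(BJ)/def2-SVP in the gas phase was 8.6 kcal/mol too low.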